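What sits on and next to the atoms that change, as drawn? The reaction reads `CC(=O)[C@:1]1(C)[CH2:7][C:4](=O)[N:3]1C>>CC(=O)[C:1](C)=[CH2:7].C[N:3]=[C:4]=O`. The four-membered ring of the left side holds C1, C7, C4 and N3. C1 bears a methyl group and an acetyl group, C7 is a methylene, C4 carries the ring's carbonyl oxygen, and N3 carries a methyl group. Two bonds must break, C7-C4 and C1-N3. C7-C1 rises to a double bond, and N3-C4 rises to a double bond. The acetyl group stays on C1 on the right side of the drawing, and the methyl group stays on N3.

As drawn, from left to right, this step is a [2+2] cycloreversion of a beta-lactam to an alkene and an isocyanate.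

The drawing names the bonds and stops there; it carries no energy. What has to be known before any barrier for this step can be taken at face value? To begin with, where the structures come from. The saddle point and the minima on both sides were optimised at B3LYP-D3(BJ)/def2-SVP in gas phase, and every other level named here is a single point on those geometries. At the saddle point, the acetyl carbonyl group is s-trans to the forming C7-C1 double bond. Two questions are open. What does a change of level do to the barrier of this one saddle point? And what is the barrier at each level?

Unless something else is named, barriers are counted from the reactant at its lowest located minimum and given in electronic energy, in the gas phase, at B3LYP-D3(BJ)/def2-SVP.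

What does exchanging the basis set alone do? Set against B3LYP-D3(BJ)/def2-SVP, B3LYP-D3(BJ)/6-31G(d)//B3LYP-D3(BJ)/def2-SVP lowers the barrier, counted from the reactant at its lowest located minimum, by 2.5 kcal/mol; both barriers are in electronic energy in the gas phase. And another functional, with the basis set of the reference kept? Set against B3LYP-D3(BJ)/def2-SVP, PBE0-D3(BJ)/def2-SVP//B3LYP-D3(BJ)/def2-SVP raises the barrier, counted from the reactant at its lowest located minimum, by 6.0 kcal/mol; both barriers are in electronic energy in the gas phase. And that same functional on the second basis set of the series? Set against B3LYP-D3(BJ)/def2-SVP, PBE0-D3(BJ)/def2-TZVP//B3LYP-D3(BJ)/def2-SVP raises the barrier, counted from the reactant at its lowest located minimum, by 2.3 kcal/mol; both barriers are in electronic energy in the gas phase. Two further functionals remain to be asked about, both on that second basis set. Set against B3LYP-D3(BJ)/def2-SVP, ωB97M-V/def2-TZVP//B3LYP-D3(BJ)/def2-SVP raises the barrier, counted from the reactant at its lowest located minimum, by 4.5 kcal/mol; both barriers are in electronic energy in the gas phase. The last of them comes next. Set against B3LYP-D3(BJ)/def2-SVP, ωB97X-D/def2-TZVP//B3LYP-D3(BJ)/def2-SVP raises the barrier, counted from the reactant at its lowest located minimum, by 5.7 kcal/mol; both barriers are in electronic energy in the gas phase.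

A shift needs its reference. How high is the barrier itself at each level, taken in the same order? On the geometries optimised at B3LYP-D3(BJ)/def2-SVP, the saddle point's and those of the minima on both sides, the barrier in electronic energy above the reactant at its lowest located minimum in the gas phase comes to 49.5 kcal/mol at B3LYP-D3(BJ)/def2-SVP, 47.0 kcal/mol at B3LYP-D3(BJ)/6-31G(d), 55.5 kcal/mol at PBE0-D3(BJ)/def2-SVP, 51.8 kcal/mol at PBE0-D3(BJ)/def2-TZVP, 54.0 kcal/mol at ωB97M-V/def2-TZVP and 55.2 kcal/mol at ωB97X-D/def2-TZVP.

One question is left: what separates the two sides once the molecules are apart and relaxed? The reference comes to a reaction energy of 17.1 kcal/mol between the separate, relaxed molecules of the two sides, in electronic energy at B3LYP-D3(BJ)/def2-SVP in the gas phase. Next stands a reaction energy of 17.1 kcal/mol between the separate, relaxed molecules of the two sides, in electronic energy at B3LYP-D3(BJ)/6-31G(d)//B3LYP-D3(BJ)/def2-SVP in the gas phase. Then comes a reaction energy of 25.9 kcal/mol between the separate, relaxed molecules of the two sides, in electronic energy at PBE0-D3(BJ)/def2-SVP//B3LYP-D3(BJ)/def2-SVP in the gas phase, and after it a reaction energy of 20.1 kcal/mol between the separate, relaxed molecules of the two sides, in electronic energy at PBE0-D3(BJ)/def2-TZVP//B3LYP-D3(BJ)/def2-SVP in the gas phase. The series closes with a reaction energy of 17.9 kcal/mol between the separate, relaxed molecules of the two sides, in electronic energy at ωB97M-V/def2-TZVP//B3LYP-D3(BJ)/def2-SVP in the gas phase and a reaction energy of 17.3 kcal/mol between the separate, relaxed molecules of the two sides, in electronic energy at ωB97X-D/def2-TZVP//B3LYP-D3(BJ)/def2-SVP in the gas phase.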